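Student: How high is the barrier for splitting this four-membered lactam, and how much does the number move when the level of theory is changed?

Tutor: Let us begin with the bonds. In the ring of `N[C@H:8]1[NH:9][C:3](=O)[C@H:7]1N`, C7-C3 breaks and C8-N9 breaks. Those are two opposite sides of the ring. The other two sides stay and change their character: C8-C7 rises to a double bond, and N9-C3 rises to a double bond. Read the labels with me. C3 is the carbonyl carbon, joined to N9 on one side and to C7 on the other. C7 and C8 each carry an amino group, and C8 is also bonded to N9. Once the two bonds are gone, C7 and C8 leave as the diaminoalkene `N/[CH:8]=[CH:7]\N`, while C3 and N9 leave with the oxygen as `O=[C:3]=[NH:9]`. One ring gives two molecules in a single step, and at the saddle point the reacting atoms C3, C7, C8 and N9 form a ring of four atoms.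

The saddle point and the minima on both sides of it were optimised at B3LYP-D3(BJ)/def2-SVP, and the other levels are single points on those same geometries. What stays open can be put as questions. How high is the climb from the lactam to the saddle point? What does each of the other functionals make of it? And what is the energy difference between the two ends of the path?

Before any energy, a word on the convention: barriers are counted from the minimum at the reactant end of the path; unless something else is named they are given in electronic energy, in the gas phase, at B3LYP-D3(BJ)/def2-SVP.

For the climb, the calculation gives a barrier of 27.8 kcal/mol in electronic energy above the minimum at the reactant end of the path at B3LYP-D3(BJ)/def2-SVP in the gas phase. On the same structures, one of the other functionals gives a barrier of 29.2 kcal/mol in electronic energy above the minimum at the reactant end of the path at M06-2X/def2-TZVP//B3LYP-D3(BJ)/def2-SVP in the gas phase. The remaining functional gives a barrier of 29.2 kcal/mol in electronic energy above the minimum at the reactant end of the path at ωB97M-V/def2-TZVP//B3LYP-D3(BJ)/def2-SVP in the gas phase.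

Now to the two ends of the path. At the geometry's own level the calculation finds a reaction energy of -1.8 kcal/mol in electronic energy between the minima at the two ends of the path at B3LYP-D3(BJ)/def2-SVP in the gas phase. Next comes a reaction energy of 0.5 kcal/mol in electronic energy between the minima at the two ends of the path at M06-2X/def2-TZVP//B3LYP-D3(BJ)/def2-SVP in the gas phase. After that stands a reaction energy of 2.8 kcal/mol in electronic energy between the minima at the two ends of the path at ωB97M-V/def2-TZVP//B3LYP-D3(BJ)/def2-SVP in the gas phase.

That leaves your second question, how much the barrier moves. According to the calculation, going from B3LYP-D3(BJ)/def2-SVP to M06-2X/def2-TZVP//B3LYP-D3(BJ)/def2-SVP, in electronic energy in the gas phase, raises the barrier, counted from the minimum at the reactant end of the path, by 1.3 kcal/mol. Likewise, going from B3LYP-D3(BJ)/def2-SVP to ωB97M-V/def2-TZVP//B3LYP-D3(BJ)/def2-SVP, in electronic energy in the gas phase, raises the barrier, counted from the minimum at the reactant end of the path, by 1.4 kcal/mol.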